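Let me start with what the forecaster had on the desk and what it lacked. It saw the structures, the bonds that change, the level and the medium, and it saw no number of the calculation. You get the same view now. The reaction as drawn is `[CH2:6]=[S+:4][O-:5].C[C:9](C)=[CH:2]c1ncco1>>C[C:9]1(C)[O:5][S:4][CH2:6][C@@H:2]1c1ncco1`. The step drawn here, read from left to right, is a 1,3-dipolar cycloaddition of a sulfine (a thiocarbonyl oxide) to an alkene. Partner A is `[CH2:6]=[S+:4][O-:5]`, which bears S4, O5 and C6, and partner B is `C[C:9](C)=[CH:2]c1ncco1`, which bears C2 and C9.

Read the labels with me. On partner A, C6 is double-bonded to S4, and S4 carries O5, with a formal positive charge on S4 and a formal negative charge on O5. On partner B, C2 is double-bonded to C9. C2 carries the oxazole ring and one hydrogen, and C9 carries two methyl groups. Two bonds form, C6-C2 and O5-C9, and they close a five-membered ring of C9, O5, S4, C6 and C2. C6-S4 drops to a single bond, and so does C2-C9.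

What would you say from this alone? The forecaster reasoned that C6 would be the reactive end of partner A and that O5 would be the sluggish end. It expected C6 to attack C2 and O5 to reach toward C9. It expected C6-C2 to have come a long way by the transition state. The forecaster argued that O5-C9 should be much longer, because bond formation at oxygen should come slowly and the two methyl groups on C9 should push O5 away. From those two lengths the forecaster concluded that the transition state should be central. And the height of the barrier? The forecaster judged that partner A should be a weak dipole and that partner B should lack any strong activation. It expected the lost translational and rotational freedom to add an entropic cost on top of the electronic barrier.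

Now open the calculation, and take the geometry first. The optimised structure has C6-C2 at 2.25 Å at the transition state; the forecast of 2.20 Å for C6-C2 came out 0.05 Å too short, which counts as a hit. What about the oxygen end? Here the computed saddle point has O5-C9 at 2.14 Å, and the forecast of 2.50 Å for O5-C9 came out 0.36 Å too long. For scale, take C6-C2 at 1.54 Å at the product end of the path and O5-C9 at 1.43 Å.

How far have these bonds come? For that you need a common measure. The bond orders are of Wiberg's kind, in the IAO basis and the charges are IAO charges, at B3LYP-D3(BJ)/def2-SVP. The calculation shows a C6-C2 bond order of 0.36 at the transition state and an O5-C9 bond order of 0.31. Beside them you find a C6-S4 bond order of 1.37 and a C2-C9 bond order of 1.38. C6-C2 has covered 36% of the way to its product bond order, and O5-C9 has covered 33% of the way to its product bond order. The two forming bonds have made 34% of their change in bond order on average. The blind forecast that the transition state would be central does not hold: the saddle point is early.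

Which way has charge moved between the two molecules by that point? Partner B has given up 0.10 e of charge at the transition state, and partner A has taken up 0.10 e of charge at the transition state. Now look at the frontier orbitals. The gap from the HOMO of partner B to the LUMO of partner A at B3LYP-D3(BJ)/def2-SVP, 3.7 eV, is smaller than the gap from the HOMO of partner A to the LUMO of partner B at B3LYP-D3(BJ)/def2-SVP, 6.2 eV.

On to the energies. Barriers are counted from the separated molecules; unless something else is named they are given in free energy (low modes after Grimme, 1 M), in the gas phase, at ωB97M-V/def2-TZVP//B3LYP-D3(BJ)/def2-SVP. What does it cost to bring the partners into that geometry, and what comes back from their contact? The 14.2 kcal/mol of electronic energy to distort partner A, the 9.9 kcal/mol of electronic energy to distort partner B and the electronic interaction energy of -16.0 kcal/mol between them add up to the barrier of 8.1 kcal/mol in electronic energy above the separated molecules at B3LYP-D3(BJ)/def2-SVP in the gas phase. The step as a whole comes with a reaction energy of -19.8 kcal/mol in free energy (low modes after Grimme, 1 M) between the separate, relaxed molecules of the two sides at ωB97M-V/def2-TZVP//B3LYP-D3(BJ)/def2-SVP in the gas phase. How high is the climb, then? The calculation arrives at a barrier in free energy (low modes after Grimme, 1 M) above the separated molecules at ωB97M-V/def2-TZVP//B3LYP-D3(BJ)/def2-SVP in the gas phase that comes to 30.9 kcal/mol. The blind forecast of 29.0 kcal/mol for the barrier in free energy (low modes after Grimme, 1 M) above the separated molecules at ωB97M-V/def2-TZVP//B3LYP-D3(BJ)/def2-SVP in the gas phase came out 1.9 kcal/mol too low, which counts as a hit.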